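`C[c:3]1[n:7][cH:4][nH:6][cH:2]1`

What has to happen to the bonds before any energy is worth quoting? N6-C4 breaks, and that is the only bond of the ring that is lost outright. The starting molecule `C[c:3]1[n:7][cH:4][nH:6][cH:2]1` is a five-membered ring holding two nitrogen atoms, with a methyl group on C3 and a hydrogen on N6. Once the link between N6 and C4 is gone the ring is open, and what remains is the chain `[H]/[N:6]=[CH:2]/[C:3](C)=[N+:7]=[CH-:4]`. In that chain C4 is a terminal carbon drawn with a negative formal charge, N7 next to it is drawn with a positive one, and N6 sits at the other end, still carrying its hydrogen. The methyl group stays on C3 throughout.

What must be fixed before a barrier can be named at all? A convention, stated once: the level is B3LYP-D3(BJ)/def2-SVP in the gas phase and the energies are given in electronic energy, unless something else is named; a barrier is counted from the minimum at the reactant end of the path. The saddle point and the minima on both sides of it were optimised at B3LYP-D3(BJ)/def2-SVP, and every other level enters as a single point on those geometries.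

The sceptic's questions are then these. How much of a quoted barrier belongs to the reaction, and how much to the level chosen? Which way does each change of level push the number, and by how much? Does the reaction energy answer differently?

Take the shifts one level at a time. For the ring opening, going from B3LYP-D3(BJ)/def2-SVP to M06-2X/def2-TZVP//B3LYP-D3(BJ)/def2-SVP, in electronic energy in the gas phase, raises the barrier, counted from the minimum at the reactant end of the path, by 6.1 kcal/mol. For the same saddle point, going from B3LYP-D3(BJ)/def2-SVP to ωB97M-V/def2-TZVP//B3LYP-D3(BJ)/def2-SVP, in electronic energy in the gas phase, raises the barrier, counted from the minimum at the reactant end of the path, by 5.4 kcal/mol.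

How high, then, does the saddle point stand in each description? Computed for this step, on the geometries optimised at B3LYP-D3(BJ)/def2-SVP, the saddle point's and those of the minima on both sides, the barrier in electronic energy above the minimum at the reactant end of the path in the gas phase comes to 65.5 kcal/mol at B3LYP-D3(BJ)/def2-SVP, 71.6 kcal/mol at M06-2X/def2-TZVP and 70.9 kcal/mol at ωB97M-V/def2-TZVP.

And what does the open chain cost against the ring? At the geometry's own level the calculation finds a reaction energy in electronic energy between the minima at the two ends of the path at B3LYP-D3(BJ)/def2-SVP in the gas phase that comes to 62.7 kcal/mol. The second description of the two end points has a reaction energy in electronic energy between the minima at the two ends of the path at M06-2X/def2-TZVP//B3LYP-D3(BJ)/def2-SVP in the gas phase that comes to 67.9 kcal/mol. The third comes with a reaction energy in electronic energy between the minima at the two ends of the path at ωB97M-V/def2-TZVP//B3LYP-D3(BJ)/def2-SVP in the gas phase that comes to 68.8 kcal/mol.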